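`C[C:2]#[N+:3][S-:7].CC/[CH:4]=[CH:6]/C=O>>CC[C@H:4]1[S:7][N:3]=[C:2](C)[C@@H:6]1C=O`

`C[C:2]#[N+:3][S-:7].CO/[CH:4]=[CH:6]/C=O>>CO[C@H:4]1[S:7][N:3]=[C:2](C)[C@@H:6]1C=O`

One class holds both reactions shown: taken from left to right as drawn, either one is a 1,3-dipolar cycloaddition of a nitrile sulfide to an alkene.

One group separates the two structures: the ethyl member bears an ethyl group where the methoxy member bears a methoxy group, bonded through its oxygen. The left-hand side of each reaction holds two molecules. The nitrile sulfide is shared by both members: C2 carries a methyl group and is triple-bonded to N3, and N3 is bonded to S7, with a formal positive charge on N3 and a formal negative charge on S7. The alkene has the double bond C6-C4, with a formyl group on C6. The right-hand side of each reaction holds one molecule, a five-membered ring of C2, N3, S7, C4 and C6. This ring has two bonds that the left-hand side lacks: C2-C6 and S7-C4. No connection between two atoms is gone, but C6-C4 drops to a single bond, C2-N3 is a double bond in the ring, and the formal charges on N3 and S7 are absent. The varied group stands on C4 on both sides, directly on an atom whose bonds change.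

The same structures, those optimised at B3LYP-D3(BJ)/def2-SVP, are used at both levels; the reaction energies compared are electronic ones, for the gas phase; one definition serves both members: right-hand side less left-hand side, taken between the separate, relaxed molecules of the two sides; two reaction energies within 1.0 kcal/mol of each other are too close to call; otherwise the more negative one is named as the lower.

The reaction energies at B3LYP/def2-SVP are -29.0 kcal/mol (the ethyl member) and -24.3 kcal/mol (the methoxy member), so that the ethyl member lies 4.7 kcal/mol lower.

Taken at B3LYP-D3(BJ)/def2-SVP, the reaction energy is -38.2 kcal/mol in the ethyl member's case and -32.6 kcal/mol in the methoxy member's, so that the ethyl member lies 5.6 kcal/mol lower.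

The methoxy member's reaction energy less the ethyl member's equals the energy of an exchange on paper, in which the methoxy member's reaction runs forwards and the ethyl member's backwards.

The ethyl member's reaction energy shifts by -9.2 kcal/mol between B3LYP/def2-SVP and B3LYP-D3(BJ)/def2-SVP; the methoxy member's shifts by -8.3 kcal/mol; the difference reads +4.7 kcal/mol at B3LYP/def2-SVP and +5.6 kcal/mol at B3LYP-D3(BJ)/def2-SVP and so changes by 0.9 kcal/mol.

The count for this class covers 1,131 pairs built from 621 reactions: a pair's difference changes by a median of 0.9 kcal/mol, against 10.1 kcal/mol for a reaction energy alone, both as sizes; in eight pairs out of ten the change is 1.9 kcal/mol or less; ranking is possible at B3LYP/def2-SVP for 879 pairs: at B3LYP-D3(BJ)/def2-SVP the ranking comes out the same in 792, opposite in 6, too close to call in 81; this pair is part of that count.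

In the case of one more pair from this class, the difference at B3LYP/def2-SVP serves as the estimate at B3LYP-D3(BJ)/def2-SVP, to within 1.9 kcal/mol eight times out of ten; the ranking is kept in 792 of 879 ranked pairs; single reaction energies are shifted at least twice as much, 10.1 kcal/mol against 0.9 kcal/mol in the median; what is measured is the change of level, not the error of either level.

For this pair the rule is off by 0.9 kcal/mol, a miss within the 1.9 kcal/mol that covers eight pairs in ten; and the ethyl member keeps the lower reaction energy from B3LYP/def2-SVP to B3LYP-D3(BJ)/def2-SVP.

How often such an estimate holds was counted on some computed cases of the class; for further cases it may hold less often.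

B3LYP-D3(BJ)/def2-SVP puts the reaction energies too high: on the same geometries ωB97M-V/def2-TZVP gives -45.7 kcal/mol for the ethyl member and -40.8 kcal/mol for the methoxy member.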